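`c1c[c:2]([C@@:3]2([CH2:6][CH2:8][CH2:7][O:1][CH2:4]2)[O:5]C)cc(c1)OCc1ccc2ccccc2c1`

We begin with the rings on the board: a saturated ether ring, a benzene ring and a naphthalene, strung together in a line. The ether ring joins the benzene ring directly through the bond C3-C2, and the benzene ring reaches the naphthalene at its meta position through an oxygen and a methylene group. C3 is a quaternary stereocentre that also holds a methoxy group through O5. Here is the drawing: `c1c[c:2]([C@@:3]2([CH2:6][CH2:8][CH2:7][O:1][CH2:4]2)[O:5]C)cc(c1)OCc1ccc2ccccc2c1`. The moving part is the ether ring itself, C3-C4-O1-C7-C8-C6, and everything else hangs off it at C3. What happens here is a tetrahydropyran ring passing out of its chair. We note that C7 stands across the ring from C3, and that O1 sits between C4 and C7. The source of both geometries and energies is OrbMol v2, a neural network potential. O5 on C3 is equatorial and C2 on C3 is axial in the starting chair.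

The forecaster started from the parent saturated ether ring, taking its crossing out of the chair and its flexible twist-boat as reference values. The aryl group was axial on C3, but its syn-axial partners were only the lone pairs on O1 and an axial hydrogen on C8, so the forecaster halved the ordinary axial penalty, left some strain in the start, and let the aryl ring turn its face to ease the contact while the methoxy group sat comfortably equatorial. Leaving the chair was expected to release that crowding, as a twist-boat could place the aryl group in a pseudo-equatorial or isoclinal position, and this pulled the barrier and the end energy down a little. Against this, the forecaster reasoned that the quaternary C3 resisted torsional flattening whenever the crossing eclipsed its bulky groups about C3-C4 or C3-C6, so the best path ought to flatten the ring around O1 and C7, where torsions cost little, leaving the barrier only slightly under the parent value. The long naphthylmethoxy arm lay far away and was treated as a spectator, and any shift in the anti relationship between the methoxy and ring oxygens was given little net effect. The forecaster then committed to a barrier just under the parent's and a twist-boat somewhat above the start.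

Now we turn to the calculation. The ring sets out as a chair and ends as a boat-like form. In the chair the total pucker of the ring is 0.57 Å, at the saddle point 0.58 Å, in the boat-like form 0.76 Å. Counting starts at the starting form, with gas-phase electronic energy. The path climbs through a saddle point 9.4 kcal/mol above the start. A single initial conformer lies behind the barrier. The guess for the barrier, 9.5 kcal/mol, came out 0.1 kcal/mol too high. The end lies 6.5 kcal/mol above the start. We also read a return barrier of 2.9 kcal/mol. For end minus start the guess stood at 4.5 kcal/mol, 2.0 kcal/mol too low. The potential stands in for ωB97M-V with def2-TZVPD. Whether this chair is the lower of the two was not computed. The step stops short of the opposite chair, which was left out.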